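Exam question: follow the reaction `[N-:7]=[N+:2]=[O:9].CCC(=O)[C:5](C)=[CH2:4]>>CCC(=O)[C@:5]1(C)[O:9][N:2]=[N:7][CH2:4]1` along its path, from the structures to the barrier and to the order in which the two new bonds change.

The answer begins with the groups on the reacting atoms. In the alkene `CCC(=O)[C:5](C)=[CH2:4]`, C5 carries a methyl group and a carbonyl group, and that carbonyl group bears an ethyl chain. C4, the other alkene carbon, is a methylene end with two hydrogens and no other substituent. In `[N-:7]=[N+:2]=[O:9]` the three atoms stand in a chain, N7, N2, O9, with N2 in the middle. As drawn, N2 bears the positive formal charge, N7 bears the negative one, and O9 is neutral.

As drawn, from left to right, this step is a 1,3-dipolar cycloaddition of nitrous oxide to an alkene.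

The product `CCC(=O)[C@@:5]1(C)[CH2:4][N:7]=[N:2][O:9]1` holds a ring of five atoms. Going round it from C5, one meets O9, N2, N7 and C4, and then C5 again. Reading the two sides against each other, two bonds form: O9-C5 joins the oxygen end of the chain to the carbon with the two groups, and N7-C4 joins the nitrogen end to the methylene end. C5-C4 drops to a single bond, and O9-N2 drops to a single bond. C5 ends up with four substituents other than hydrogen: O9, C4, the methyl group and the carbonyl group.

The path can now be told through the two forming bonds. By bond order is meant the Wiberg bond order in the IAO basis, by charge the IAO charge. The setting, unless another is named: electronic energy, B3LYP-D3(BJ)/def2-SVP, the gas phase, with a barrier measured from the complex of the two partners. The atoms to look at are O9 and C5, and N7 and C4. 4% of the way along the stretch of the path in which the bonds change, the electronic energy at B3LYP-D3(BJ)/def2-SVP in the gas phase lies 13.7 kcal/mol above the complex of the two partners; O9-C5 measures 2.50 Å (bond order 0.04), N7-C4 measures 2.38 Å (0.08).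

Where does the transition state lie on this path? 43% of the stretch of the path in which the bonds change lies before the transition state, and at the transition state the two forming bonds stand, on average, at 39% of their change in bond order; under 40% counts as early and over 60% as late, so it is early; the per cent of the stretch measures something else, the place on the way.

How high is it? The calculation gives a barrier that comes to 26.4 kcal/mol in electronic energy above the complex of the two partners at B3LYP-D3(BJ)/def2-SVP in the gas phase. Beside it stands a barrier that comes to 31.1 kcal/mol in electronic energy above the complex of the two partners at ωB97M-V/def2-TZVP//B3LYP-D3(BJ)/def2-SVP in the gas phase. At the transition state the reacting atoms form a ring of five atoms, and the carbonyl group on C5 stands s-cis, its oxygen on the same side of its bond to C5 as the double bond C5-C4.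

Do O9-C5 and N7-C4 change together or one after the other? Along the path N7-C4 changes before O9-C5. N7-C4 has made half of its change by 44% of the stretch of the path in which the bonds change, and O9-C5 has made half of its change by 62% of that stretch. The path has a single stage.

Look again at N7-C4 and O9-C5. 73% of the way along the stretch of the path in which the bonds change, the electronic energy at B3LYP-D3(BJ)/def2-SVP in the gas phase lies 16.4 kcal/mol above the complex of the two partners; O9-C5 measures 1.90 Å (bond order 0.57), N7-C4 measures 1.60 Å (0.86). At 73% of that stretch the path is not yet at its end: the energy there lies 19.0 kcal/mol above the minimum at the product end of the path. The calculation finds a reaction energy of -2.6 kcal/mol in electronic energy between the minima at the two ends of the path at B3LYP-D3(BJ)/def2-SVP in the gas phase.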